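A: Here is the step, with labels on the reacting atoms: `C/[N:1]=[CH:7]/[CH-:6][N+:3]#[C:2]c1ccco1>>C[n:1]1[cH:7][cH:6][n:3][c:2]1-c1ccco1`.

A: C2-N1 has to form, and it is the one new bond as drawn. Nothing breaks outright.

B: What happens to the rest of the chain?

A: On the left, N1 is double-bonded to C7, C7 is singly bonded to C6, C6 carries the negative charge and is joined to the positive N3, and N3 is triple-bonded to C2. On the right, these atoms form one ring with no formal charges. N1 carries the methyl group and C2 keeps its oxygen-bearing ring. C6-C7, C7-N1 and C2-N3 each lie in the new ring.

A: As drawn, from left to right, this step is a ring closure of a C-imidoyl nitrile ylide to an imidazole.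

B: How high is the barrier for this step? And does one saddle point give one number, or does the number depend on the kind of energy quoted?

A: Start with the bare electronic energy. Here the level is ωB97M-V/def2-TZVP//B3LYP-D3(BJ)/def2-SVP in the gas phase, energies are told in electronic energy and a barrier is measured from the minimum at the reactant end of the path, save where something else is named. On that footing the step has a 1.2 kcal/mol barrier above the minimum at the reactant end of the path, in electronic energy at ωB97M-V/def2-TZVP//B3LYP-D3(BJ)/def2-SVP in the gas phase.

B: Now add zero-point energy. Where does the saddle point stand?

A: With that term the step has a 1.1 kcal/mol barrier above the minimum at the reactant end of the path, in electronic energy with zero-point energy at ωB97M-V/def2-TZVP//B3LYP-D3(BJ)/def2-SVP in the gas phase. Going from electronic energy to electronic energy with zero-point energy at B3LYP-D3(BJ)/def2-SVP in the gas phase moves the barrier, counted from the minimum at the reactant end of the path, by 0.1 kcal/mol: the two values count as about the same.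

B: What about enthalpy?

A: The calculation gives a 0.5 kcal/mol barrier above the minimum at the reactant end of the path, in enthalpy at ωB97M-V/def2-TZVP//B3LYP-D3(BJ)/def2-SVP in the gas phase. Going from electronic energy to enthalpy at B3LYP-D3(BJ)/def2-SVP in the gas phase moves the barrier, counted from the minimum at the reactant end of the path, by 0.7 kcal/mol: the two values count as about the same.

B: And free energy, with every vibration treated as harmonic?

A: That treatment brings a 2.4 kcal/mol barrier above the minimum at the reactant end of the path, in free energy (harmonic, 1 atm) at ωB97M-V/def2-TZVP//B3LYP-D3(BJ)/def2-SVP in the gas phase. Going from electronic energy to free energy (harmonic, 1 atm) at B3LYP-D3(BJ)/def2-SVP in the gas phase raises the barrier, counted from the minimum at the reactant end of the path, by 1.2 kcal/mol.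

B: What does the treatment of low modes after Grimme do?

A: It gives each vibration an entropy between that of a harmonic oscillator and that of a free rotor, nearer the rotor the softer the vibration, while zero-point energy and enthalpy stay harmonic. With this treatment the step has a 1.9 kcal/mol barrier above the minimum at the reactant end of the path, in free energy (low modes after Grimme, 1 atm) at ωB97M-V/def2-TZVP//B3LYP-D3(BJ)/def2-SVP in the gas phase. Going from electronic energy to free energy (low modes after Grimme, 1 atm) at B3LYP-D3(BJ)/def2-SVP in the gas phase moves the barrier, counted from the minimum at the reactant end of the path, by 0.7 kcal/mol: the two values count as about the same.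

B: That leaves the standard state. What do the two free energies read once it is changed?

A: The harmonic treatment now brings a 2.4 kcal/mol barrier above the minimum at the reactant end of the path, in free energy (harmonic, 1 M) at ωB97M-V/def2-TZVP//B3LYP-D3(BJ)/def2-SVP in the gas phase. The treatment after Grimme now brings a 1.9 kcal/mol barrier above the minimum at the reactant end of the path, in free energy (low modes after Grimme, 1 M) at ωB97M-V/def2-TZVP//B3LYP-D3(BJ)/def2-SVP in the gas phase.

B: And where does the step lead, once the ring has closed?

A: The step ends on a reaction energy that comes to -65.7 kcal/mol between the minima at the two ends of the path, in electronic energy at ωB97M-V/def2-TZVP//B3LYP-D3(BJ)/def2-SVP in the gas phase. The same minima have a reaction energy that comes to -59.2 kcal/mol between the minima at the two ends of the path, in electronic energy at B3LYP-D3(BJ)/def2-SVP in the gas phase.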